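Which bonds have to be made and broken in `O=[C:5]=[CH:7]Br.CCO[CH:3]=[CH2:1]>>CCO[C@H:3]1[C@H:7](Br)[C:5](=O)[CH2:1]1`? C7-C3 and C5-C1 form, while C7-C5 and C1-C3 each drops to a single bond. As drawn, from left to right, this step is a [2+2] cycloaddition of a ketene with an alkene to a cyclobutanone. What are you looking at on the left? The ketene is bromoketene: C5 is its central carbon, double-bonded to oxygen and to C7, and C7 bears the bromine and one hydrogen. The alkene is ethyl vinyl ether: C3 bears the ethoxy group, through its oxygen, and one hydrogen, and C1 is a methylene end. And on the right? The new ring has four carbons and runs C1, C3, C7, C5; C5 is its carbonyl carbon, and C3 and C7 are now stereocentres. Counted from the separated molecules: electronic energies, gas phase, geometries from B3LYP-D3(BJ)/def2-SVP throughout. 11.8 kcal/mol at M06-2X/def2-TZVP, 11.7 kcal/mol at ωB97M-V/def2-TZVP: this step's barrier moves by -0.1 kcal/mol between the two. In its class 80 steps are computed alike, median move 0.0 kcal/mol; eight of ten of those steps lie between -0.7 kcal/mol and +0.5 kcal/mol: this step lies inside that span. In the median the class hardly moves, by 0.0 kcal/mol: what matters is the allowance; what carries over to a next step computed alike is the barrier at M06-2X/def2-TZVP plus the class's median, with an allowance of 0.7 kcal/mol, as an estimate of the barrier at ωB97M-V/def2-TZVP: of the steps counted, eight of ten or more bear that out. Left as they are, this step's two barriers are 0.1 kcal/mol apart; the class's median added gives a sum of 11.8 kcal/mol, 0.1 kcal/mol away: within the allowance. This step is itself among the 80 steps counted.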